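The alkyne `Clc1ccc([C:4]#[CH:9])cc1` has two different ends to its triple bond: C4 carries the chlorophenyl group, with the chlorine on the ring position opposite C4, and C9 carries a hydrogen. Its partner `[N-:7]=[N+:5]=[O:2]` is a chain of three atoms, with N5 in the middle bearing a formal plus charge, N7 at one end bearing a formal minus charge, and O2 at the other end.

The step as drawn is `[N-:7]=[N+:5]=[O:2].Clc1ccc([C:4]#[CH:9])cc1>>Clc1ccc(-[c:4]2[o:2][n:5][n:7][cH:9]2)cc1`.

The step drawn here, read from left to right, is a 1,3-dipolar cycloaddition of nitrous oxide to an alkyne.

Two bonds form, O2-C4 and N7-C9. The oxygen end of the chain meets the carbon that bears the chlorophenyl group, and the nitrogen end meets the carbon that bears the hydrogen. The drawn product holds a ring of five atoms, and the ring runs O2, N5, N7, C9, C4 and back to O2. The chlorophenyl group stays on C4, and the hydrogen stays on C9. Two things stay open: where the transition state lies on the path, and how the two new bonds share out their change.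

Numbers enter from here on, and they need a convention. For all that comes next, unless something else is named, barriers are counted from the complex of the two partners and given in electronic energy, in the gas phase, at B3LYP-D3(BJ)/def2-SVP. Likewise, by bond order is meant the Wiberg bond order in the IAO basis, by charge the IAO charge.

The atoms to look at are the two pairs that must join, O2 with C4 and N7 with C9. 2% into the stretch of the path in which the bonds change, the electronic energy at B3LYP-D3(BJ)/def2-SVP in the gas phase stands at 17.5 kcal/mol above the complex of the two partners; O2-C4 is 2.47 Å long (bond order 0.06), N7-C9 is 2.35 Å long (0.08).

Where does the transition state lie? 31% of the stretch of the path in which the bonds change lies before the transition state.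

How high does it stand? The calculation finds a barrier that comes to 27.1 kcal/mol above the complex of the two partners, in electronic energy at B3LYP-D3(BJ)/def2-SVP in the gas phase. Beside it stands a barrier that comes to 31.5 kcal/mol above the complex of the two partners, in electronic energy at ωB97M-V/def2-TZVP//B3LYP-D3(BJ)/def2-SVP in the gas phase.

How far have the bond changes come at that saddle point? Judged by how far the bond changes have come at the transition state, 26% on average (under 40% early, over 60% late), the transition state is early; the per cent of the stretch says where it lies on the way, which is another measure.

Do the two new bonds change together, or one after the other? Along the path O2-C4 lags behind N7-C9. Counted along the path, N7-C9 has made half of its change by 44% of the stretch of the path in which the bonds change, and O2-C4 has made half of its change by 61% of that stretch. The path has a single stage.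

O2-C4 and N7-C9 are again the bonds to look at, now beyond the saddle point. 77% into the stretch of the path in which the bonds change, the electronic energy at B3LYP-D3(BJ)/def2-SVP in the gas phase stands at 8.0 kcal/mol below the complex of the two partners; O2-C4 is 1.75 Å long (bond order 0.79), N7-C9 is 1.46 Å long (1.10).

The path goes on beyond the point at 77% of that stretch: the energy there is still 33.9 kcal/mol above the minimum at the product end of the path. The whole step has a reaction energy of -41.9 kcal/mol between the minima at the two ends of the path, in electronic energy at B3LYP-D3(BJ)/def2-SVP in the gas phase.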